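Two bonds are at stake, one to be made and one to be broken, in `C[C:2](=O)[CH:9](C)[C:5](N)=[O:4]>>C[C:2](=O)[O:4]/[C:5](N)=[CH:9]/C`: C2-O4 forms and C2-C9 breaks. The steps of its class are taken from two public data sets and computed anew: those in which the same pattern of bonds between the same elements forms, breaks and changes in order.

What is the reactant? It is `C[C:2](=O)[CH:9](C)[C:5](N)=[O:4]`, a beta-keto amide, drawn as an open chain with no ring in it. Its central carbon is C9, which bears one hydrogen and a methyl group and is joined to two carbonyl carbons, C2 and C5.

What stands at those two carbons? C2 is a ketone carbon: it bears a methyl group and a doubly bonded oxygen, and its third bond runs to C9. C5 is the carbon of a primary amide: it bears an amino group and O4, joined to it by a double bond, and its third bond also runs to C9. In the reactant, O4 lies three bonds away from C2, along the path through C5 and C9.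

What is new in the product? The product is `C/[CH:9]=[C:5](\N)[O:4][C:2](C)=O`. C2 now bears O4 in place of C9, and it keeps its methyl group and its doubly bonded oxygen, which makes an ester link in which O4 joins C2 to C5. C5-O4 drops to a single bond and C5-C9 rises to a double bond. C5 now bears the amino group, O4 and the double bond to C9, while C9 bears its hydrogen and its methyl group.

Which atoms make up the saddle point of this step? C2, O4, C5 and C9 are the reacting atoms, and at the saddle point they form a ring of four atoms.

Barriers from the minimum at the reactant end of the path, in electronic energy, in the gas phase, on geometries optimised at B3LYP-D3(BJ)/def2-SVP. 54.9 kcal/mol at M06-2X/def2-TZVP, 54.6 kcal/mol at ωB97M-V/def2-TZVP: this step's barrier moves by -0.3 kcal/mol between the two. Among the 241 steps of its class computed alike the median move is -0.4 kcal/mol; between -1.3 kcal/mol and +0.7 kcal/mol lie eight of ten: this step lies inside that span. A small median move, -0.4 kcal/mol: what counts on a next step of this class computed alike is the allowance, 1.1 kcal/mol around the barrier at M06-2X/def2-TZVP with the median added: it held in eight of ten or more of these steps. For this step the sum is 54.5 kcal/mol and the barrier at ωB97M-V/def2-TZVP 54.6 kcal/mol: 0.1 kcal/mol apart, within the allowance; taken as it is, the barrier at M06-2X/def2-TZVP misses that at ωB97M-V/def2-TZVP by 0.3 kcal/mol; this step is itself among the 241 steps counted.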